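Which groups sit on or next to the reacting atoms of `Cc1ccc(/[CH:5]=[CH:8]/[CH2:2][B:4]2OCCO2)cc1>>Cc1ccc([C@H:5]([CH:8]=[CH2:2])[B:4]2OCCO2)cc1`? C5 carries a para-tolyl group and one hydrogen. C8 carries one hydrogen. C2 is a methylene carbon with two hydrogens, and it holds B4. Besides C2, B4 carries two oxygen atoms.

As drawn, from left to right, this step is a 1,3-borotropic shift of an allylboron compound.

What is the reactant? It is an allylboronic ester of ethylene glycol. The boron atom and its two oxygen atoms close a ring with two methylene carbons, and that ring has five members. The other substituent on boron is the three-carbon chain C2, C8, C5. Its double bond lies between C8 and C5 and is drawn trans, and the para-tolyl group stands on the end of the chain, at C5.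

Which bonds change? B4-C5 forms, and B4-C2 breaks. C2-C8 rises to a double bond, and C8-C5 drops to a single bond. The glycol ring and the para-tolyl group keep all their bonds as drawn, and every hydrogen stays on its carbon.

How many bonds to carbon does B4 have on each side? It has one in the reactant and one in the product, so boron has three bonds on both sides, two of them to oxygen.

What is new in the product? C5 now bears B4 beside the para-tolyl group, its hydrogen and C8, and it is drawn as a stereocentre, which the reactant lacks. C8 and C2 form a terminal vinyl group, with C2 free of boron.

Gas phase, electronic energies, barriers from the reactant at its lowest located minimum; the geometries come from B3LYP-D3(BJ)/def2-SVP.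

42.1 kcal/mol at B3LYP-D3(BJ)/def2-SVP, 44.3 kcal/mol at B3LYP-D3(BJ)/def2-TZVP: this step's barrier moves by +2.2 kcal/mol between the two. For that change the class's median is +2.2 kcal/mol over 47 steps computed alike; eight of ten lie between +1.4 kcal/mol and +2.6 kcal/mol; this step lies inside that span. For a next step of this class computed alike: add the class's median to the barrier at B3LYP-D3(BJ)/def2-SVP and allow for 0.8 kcal/mol: so near the sum came to the barrier at B3LYP-D3(BJ)/def2-TZVP in eight of ten or more of these steps. Tried on this step: 44.3 kcal/mol expected, 44.3 kcal/mol found at B3LYP-D3(BJ)/def2-TZVP: off by 0.0 kcal/mol, inside the allowance.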